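Which bonds change when these two molecules meet, and how high is the climb?

Let us start with what the drawing shows: `[CH:8]#[N+:9][S-:2].CC(=O)c1ccc([C:1]#[CH:4])cc1>>CC(=O)c1ccc(-[c:1]2[s:2][n:9][cH:8][cH:4]2)cc1`. On the left stands a short chain of three heavy atoms. C8 carries one hydrogen and a triple bond to N9, N9 bears a formal positive charge, and S2 at the other end bears a formal negative charge. Beside it stands an alkyne whose terminal carbon, C4, carries one hydrogen. Its inner carbon, C1, is joined directly to a benzene ring, and an acetyl group sits on that ring in the para position. Partner A is `[CH:8]#[N+:9][S-:2]`, which bears S2, C8 and N9, and partner B is `[CH:4]#[C:1]c1ccc(C(C)=O)cc1`, which bears C1 and C4.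

Read across the arrow and two new bonds form, C8-C4 and S2-C1. The drawn product has a five-membered ring holding one sulfur and one nitrogen, and the acetyl-bearing benzene ring stays attached to it. The step drawn here, read from left to right, is a 1,3-dipolar cycloaddition of a nitrile sulfide to an alkyne.

Here is what a forecaster would say from these structures alone. The forecaster reasoned that C8 should be the electrophilic end of partner A. It reasoned that the acetyl-bearing ring should make C4 the alkyne carbon more willing to give electrons. The forecaster concluded that C8-C4 would be further along than S2-C1 at the transition state. The sulfur contact was expected to stay clearly longer than the carbon contact. The forecaster expected an easy climb because partner A should be high in energy and the acetyl group should shrink the frontier gap. The complex of the two partners should add some binding to overcome.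

Now to the saddle point itself. The optimised structure shows lengths of 2.22 Å for C8-C4 and 3.10 Å for S2-C1 at the transition state. On the carbon-carbon contact, the forecast of 2.20 Å for C8-C4 is 0.02 Å shorter than the calculated value and counts as a hit. The forecast of 2.58 Å for S2-C1 is 0.52 Å shorter than the calculated value. The ring in the product has C8-C4 measuring 1.42 Å at the product end of the path and S2-C1 measuring 1.74 Å.

Next we need bond orders, and the charges are IAO charges and the bond orders are of Wiberg's kind, in the IAO basis, at B3LYP-D3(BJ)/def2-SVP. How far has each bond come, then? The bond order of C8-C4 at the transition state, 0.26, is larger than that of S2-C1, 0.14. C8-C4 has covered 20% of the way to its product bond order at the transition state, and S2-C1 has covered 12% of the way to its product bond order. The two drawn triple bonds carry a bond order of 2.25 for C8-N9 and a bond order of 2.58 for C4-C1. Along the path S2-C1 lags behind C8-C4. The blind forecast that C8-C4 would be further along than S2-C1 at the transition state has the numbers leaning in its favour: they put C8-C4 ahead, though not by enough on every measure for a firm call. The two forming bonds have made 16% of their change in bond order on average at the transition state, and the saddle point is early. Along the path the bonds change in one stage, with a synchronicity of 0.74 at the transition state.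

That leaves the height of the climb. Unless something else is named, an energy here is an electronic energy at M06-2X/def2-TZVP on geometries from B3LYP-D3(BJ)/def2-SVP in the gas phase, and a barrier is counted from the complex of the two partners. The climb comes out as a barrier of 17.9 kcal/mol in electronic energy above the complex of the two partners at M06-2X/def2-TZVP//B3LYP-D3(BJ)/def2-SVP in the gas phase. The blind forecast of 13.0 kcal/mol for the barrier in electronic energy above the complex of the two partners at M06-2X/def2-TZVP//B3LYP-D3(BJ)/def2-SVP in the gas phase lies 4.9 kcal/mol under the calculated value.

What does it cost to bend each partner into shape? The 8.8 kcal/mol of electronic energy to distort partner A, the 5.3 kcal/mol of electronic energy to distort partner B and the electronic interaction energy of -8.8 kcal/mol between them add up to the barrier of 5.3 kcal/mol in electronic energy above the separated molecules at B3LYP-D3(BJ)/def2-SVP in the gas phase. The electronic distortion energy of partner B at B3LYP-D3(BJ)/def2-SVP in the gas phase, 5.3 kcal/mol, is smaller than that of partner A, 8.8 kcal/mol.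

Where does the step end? The path closes with a -77.8 kcal/mol reaction energy in electronic energy between the minima at the two ends of the path at M06-2X/def2-TZVP//B3LYP-D3(BJ)/def2-SVP in the gas phase.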